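Put yourself where the forecaster stood. It could see the structures, the two bonds marked to break, the level and the medium; the energies, lengths and bond orders of the calculation stayed hidden from it. Here is the step as drawn: `O=[N+]([O-])[C@@H]1[C@@H](C2CC2)[C@H:7]2[N:8]=[N:4][C@@H:9]1[CH:3]=[N:5]2>>O=[N+]([O-])[C@@H]1[C@@H](C2CC2)[CH:7]=[N:5][CH:3]=[CH:9]1.[N:4]#[N:8]`. As drawn, from left to right, this step is a retro-Diels-Alder loss of dinitrogen from the bicyclic adduct of an azine and an alkene.

What can you read off the drawing? C7 and C9 are the bridgeheads of the bicycle. N4 and N8 form one bridge between them, C3 and N5 a second, and the two carbons that carry the substituents a third. The nitro group stands on the carbon next to C9, the cyclopropyl group on the carbon next to C7. Two bonds break, C9-N4 and N8-C7, and N4 and N8 leave as dinitrogen, with N4-N8 rising to a triple bond. What remains is a six-membered ring in which C7-N5 rises to a double bond, C9-C3 rises to a double bond and N5-C3 drops to a single bond.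

What did the forecaster make of this? It reasoned that a bicycle giving way to a ring and free dinitrogen should release a great deal of energy. From that it expected an early transition state. The forecaster judged that the two breaking bonds would need only a limited stretch at the saddle. The nitro group should make C9-N4 a little reluctant to lengthen. The forecaster reasoned that the cyclopropyl-bearing carbon would help N8-C7 to stretch. N8-C7 should therefore end up slightly the longer of the two at the saddle. The forecaster also reasoned that the gain of conjugation would lower the cost of the climb.

Time for the energies. Unless something else is named, an energy here is an electronic energy at ωB97M-V/def2-TZVP on geometries from B3LYP-D3(BJ)/def2-SVP in the gas phase and a barrier is counted from the reactant at its lowest located minimum. Over the whole step the calculation arrives at a reaction energy of -34.2 kcal/mol in electronic energy between the separate, relaxed molecules of the two sides at ωB97M-V/def2-TZVP//B3LYP-D3(BJ)/def2-SVP in the gas phase. How high is the climb on the way there? The computed answer is a barrier that comes to 10.2 kcal/mol in electronic energy above the reactant at its lowest located minimum at ωB97M-V/def2-TZVP//B3LYP-D3(BJ)/def2-SVP in the gas phase. The blind forecast of 17.0 kcal/mol for the barrier in electronic energy above the reactant at its lowest located minimum at ωB97M-V/def2-TZVP//B3LYP-D3(BJ)/def2-SVP in the gas phase proved 6.8 kcal/mol too high.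

Now look at the saddle point itself. What happens to the bond at C9? The optimised structures have C9-N4 at 1.52 Å at the reactant end of the path and C9-N4 at 1.87 Å at the transition state. The forecast of 2.08 Å for C9-N4 proved 0.21 Å too long. And the bond at C7? For this one you read N8-C7 at 1.51 Å at the reactant end of the path and N8-C7 at 1.76 Å at the transition state. The forecast of 2.16 Å for N8-C7 proved 0.40 Å too long. Side by side, C9-N4 at the transition state, 1.87 Å, is longer than N8-C7, 1.76 Å. The forecast that N8-C7 would be the longer of the two does not hold.

How far have the bonds come by this point? Charges are IAO charges and bond orders are Wiberg bond orders in the IAO basis, at B3LYP-D3(BJ)/def2-SVP. For the two breaking bonds you find C9-N4 with a bond order of 0.56 at the transition state and N8-C7 with a bond order of 0.62. The departing nitrogen pair holds N4-N8 with a bond order of 2.33. Around the ring stand C9-C3 with a bond order of 1.24, C7-N5 with a bond order of 1.24 and N5-C3 with a bond order of 1.61. And the shape of the path? The path runs in one stage, with a synchronicity of 0.91 at the transition state. What about progress, bond by bond? C9-N4 has made 40% of its change in bond order at the transition state, and N8-C7 has made 34% of its change in bond order. On average the two breaking bonds stand at 37% of their change in bond order. The blind forecast that the transition state would be early holds: the saddle point is early.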